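`C[C-:5]1O[C:4](N)=[N+:9](C)[C@@H:7]1O`

C7-N9 and C5-C7 are the bonds at stake in `C[C-:5]1O[C:4](N)=[N+:9](C)[C@@H:7]1O>>C/[C:5](O/[C:4](N)=[N:9]/C)=[CH:7]\O`. This step is classed by the bonds that change in it: a carbon-nitrogen bond breaks and a carbon-carbon single bond becomes a double bond; the other members are steps that start from one molecule, taken from a public data set and computed anew, that share this pattern. Membership goes by the changing bonds and by which of them share an atom, not by what else the molecule bears; the largest member has 10 non-hydrogen atoms.

The reactant is a five-membered ring built from C5, the ring oxygen, C4, N9 and C7, and it carries two formal charges of opposite sign, which leave the molecule neutral overall. C5 holds the formal negative charge and bears a methyl group and the ring oxygen. C4 bears that oxygen, an amino group and a double bond to N9. N9 holds the formal positive charge and bears a methyl group. C7 is the stereocentre of the ring, with a hydrogen and a hydroxyl group, and it links N9 to C5. In the step C7-N9 breaks, and the ring opens between these two atoms. C5-C7 rises to a double bond. The product is an uncharged open chain, an enol at its new double bond: C5 now bears the methyl group and the oxygen bridge to C4, C7 bears the hydrogen and the hydroxyl group, and N9 is an imine nitrogen bearing its methyl group.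

On geometries from B3LYP-D3(BJ)/def2-SVP throughout: electronic energies in the gas phase, with barriers from the minimum at the reactant end of the path. At B3LYP/def2-SVP this step's barrier is 6.1 kcal/mol, at B3LYP-D3(BJ)/def2-SVP 5.9 kcal/mol: a move by -0.2 kcal/mol. Eight of ten of the 87 steps of its class computed alike show a move between -0.1 kcal/mol and +0.5 kcal/mol, with a median of +0.2 kcal/mol: this step lies under the lower end of that span. In the median the class hardly moves, by +0.2 kcal/mol: what matters is the allowance; for a next step computed alike expect the barrier at B3LYP-D3(BJ)/def2-SVP within 0.3 kcal/mol of its barrier at B3LYP/def2-SVP plus the class's median: eight of ten or more of the counted steps lay inside. This step's own barriers, 6.1 kcal/mol at B3LYP/def2-SVP and 5.9 kcal/mol at B3LYP-D3(BJ)/def2-SVP, differ by 0.2 kcal/mol; the class's median added gives a sum of 6.3 kcal/mol, 0.4 kcal/mol away: outside the allowance; on this step the median added makes the miss larger, not smaller. This step belongs to the 87 steps counted.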